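In `C/[CH:7]=[CH:2]/[CH2:5][O:3]/[CH:9]=[CH:1]/C(F)(F)F>>C[C@H:7]([CH:2]=[CH2:5])[C@@H:1](C(F)(F)F)[CH:9]=[O:3]` the bonds to account for are C1-C7, which forms, and O3-C5, which breaks. The step drawn here, read from left to right, is a Claisen-type [3,3]-sigmatropic rearrangement of an allyl vinyl or allyl aryl ether, sulfide or amine.

Reading the left side atom by atom, for my own later use: a methyl group sits on C7, C7 is double-bonded to C2, C2 carries the methylene carbon C5, and C5 is bound to the ether oxygen O3. That is the allyl part, with the methyl group on the end that is not bound to oxygen. On the other side of O3 stands C9, double-bonded to C1, and C1 carries a trifluoromethyl group. That is the vinyl part. Both double bonds are drawn trans. So the reacting atoms make an open chain of six, C7, C2, C5, O3, C9, C1, and the new bond joins the two ends of that chain. Each end bears one group beyond its hydrogen: methyl on C7, trifluoromethyl on C1. The four atoms in between, C2, C5, O3 and C9, bear no group, only hydrogen on the three carbons.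

Now the redrawing along the chain. With C1-C7 as a new bond and O3-C5 lost, the remaining links have to change as well. C9-O3 rises to a double bond. C5-C2 rises to a double bond. C1-C9 drops to a single bond. C2-C7 drops to a single bond. Count: one bond forms, one breaks, four change order.

The product `[CH2:5]=[CH:2][C@@H:7](C)[C@H:1]([CH:9]=[O:3])C(F)(F)F` is an aldehyde. C9 now carries O3 as its carbonyl oxygen, plus a hydrogen, and is bound to C1. O3 starts as an oxygen between two carbons and ends bound to C9 alone. C1 holds on to the trifluoromethyl group and is joined to C7. C7 holds on to its methyl group and bears a vinyl group made of C2 and C5, with C5 as the methylene end. C1 and C7 are neighbouring stereocentres in the product, each drawn with a defined configuration. At the saddle point the reacting atoms form a ring of six atoms, a boat.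

How far a bond has come means the share that it has made of its change in Wiberg bond order between the path's two ends; energies are electronic, at B3LYP-D3(BJ)/def2-SVP, in the gas phase, counted from the minimum at the reactant end of the path. 29.9 kcal/mol is the barrier, -10.9 kcal/mol the reaction energy. The saddle point has C1-C7 at 2.45 Å (bond order 0.28) and O3-C5 at 2.06 Å (bond order 0.31). On the mean the two forming and breaking bonds have come 48% of their way at the saddle point; the 2,117 steps of its class computed alike show a median of 44%, eight of ten between 37% and 54%: this step lies inside that span. These steps split at their median reaction energy, -16.3 kcal/mol: the more downhill half has its saddle points at a median of 41%, the other half at 46%: in this class the bonds have come less far at the saddle points of the more downhill steps; this step is of the less downhill half. Three classes computed alike, in the order of their median reaction energies, each with that median and with the median of how far the bonds have come at its saddle points: 273 steps of the kind a 1,3-dipolar cycloaddition of a nitrile imine to an alkene: -56.0 kcal/mol, 23%; this step's own class, 2,117 steps: -16.3 kcal/mol, 44%; 382 steps of the kind an azide-tetrazole ring closure: +0.9 kcal/mol, 36%. At the more reliable ωB97M-V/def2-TZVP the median reaction energy for the azide-tetrazole ring closure would be about -5 kcal/mol in place of +0.9 kcal/mol, so over half of the steps counted for it are downhill, not uphill.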